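`CO[c:8]1[cH:4][cH:3]o[cH:1]1.COC[CH:6]=[O:9]`

The bonds change within a ring of six atoms, C1, C8, C4, C3, O9 and C6, and the saddle point has the exo shape. The furan `CO[c:8]1[cH:4][cH:3]o[cH:1]1` supplies the four carbon atoms C1, C8, C4 and C3, of which C8 bears a methoxy group. The aldehyde `COC[CH:6]=[O:9]` supplies its carbonyl carbon C6 and carbonyl oxygen O9. Two bonds form: C1-C6 is a new bond between carbon atoms, and C3-O9 is a new bond from carbon to oxygen. C8-C4 rises to a double bond, while C6-O9 drops to a single bond. The result is the bicyclic acetal `COC[C@H:6]1[O:9][C@@H:3]2[CH:4]=[C:8](OC)[C@H:1]1O2`, in which the furan oxygen bridges C1 and C3.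

How high does this one saddle point lie, and how does the answer depend on what is counted? A convention comes before any energy: what follows is electronic energy at ωB97M-V/def2-TZVP on geometries from B3LYP-D3(BJ)/def2-SVP in the gas phase wherever nothing else is named, with each barrier counted from the separated molecules. For the approach of the two molecules the calculation finds a 17.3 kcal/mol barrier in electronic energy above the separated molecules at ωB97M-V/def2-TZVP//B3LYP-D3(BJ)/def2-SVP in the gas phase.

The kind of energy is varied next. With the vibrational ground states included, the same saddle point stands at a 19.3 kcal/mol barrier in electronic energy with zero-point energy above the separated molecules at ωB97M-V/def2-TZVP//B3LYP-D3(BJ)/def2-SVP in the gas phase. The enthalpy of activation is the difference in enthalpy between the transition state and the starting molecules, that is, the electronic energy with zero-point and thermal contributions added on each side. Here it comes out as an 18.6 kcal/mol barrier in enthalpy above the separated molecules at ωB97M-V/def2-TZVP//B3LYP-D3(BJ)/def2-SVP in the gas phase. What does the step to free energy do? On the thermal corrections alone, going from electronic energy to free energy (harmonic, 1 atm) at B3LYP-D3(BJ)/def2-SVP in the gas phase raises the barrier, counted from the separated molecules, by 14.9 kcal/mol. The resulting value is a 32.2 kcal/mol barrier in free energy (harmonic, 1 atm) above the separated molecules at ωB97M-V/def2-TZVP//B3LYP-D3(BJ)/def2-SVP in the gas phase. Treating the low modes differently gives a 32.9 kcal/mol barrier in free energy (low modes after Grimme, 1 atm) above the separated molecules at ωB97M-V/def2-TZVP//B3LYP-D3(BJ)/def2-SVP in the gas phase. Changing the standard state of the harmonic value leaves a 30.3 kcal/mol barrier in free energy (harmonic, 1 M) above the separated molecules at ωB97M-V/def2-TZVP//B3LYP-D3(BJ)/def2-SVP in the gas phase, and with both changes made the computed figure is a 31.0 kcal/mol barrier in free energy (low modes after Grimme, 1 M) above the separated molecules at ωB97M-V/def2-TZVP//B3LYP-D3(BJ)/def2-SVP in the gas phase.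

The level of theory is the second variable. What do other levels give on the same geometries? In a side-by-side view, with the saddle point and the minima on both sides kept as optimised at B3LYP-D3(BJ)/def2-SVP, the barrier in electronic energy above the separated molecules in the gas phase comes to 15.6 kcal/mol at B3LYP-D3(BJ)/def2-SVP, 14.2 kcal/mol at B3LYP-D3(BJ)/6-31G(d), 15.2 kcal/mol at M06-2X/6-31G(d), 16.6 kcal/mol at ωB97X-D/def2-SVP and 17.3 kcal/mol at ωB97M-V/def2-TZVP. Taken against the level of the geometry, set against B3LYP-D3(BJ)/def2-SVP, B3LYP-D3(BJ)/6-31G(d)//B3LYP-D3(BJ)/def2-SVP lowers the barrier, counted from the separated molecules, by 1.4 kcal/mol, both in electronic energy in the gas phase. For the next functional, set against B3LYP-D3(BJ)/def2-SVP, M06-2X/6-31G(d)//B3LYP-D3(BJ)/def2-SVP moves the barrier, counted from the separated molecules, by 0.4 kcal/mol, which counts as about the same, both in electronic energy in the gas phase. Likewise, set against B3LYP-D3(BJ)/def2-SVP, ωB97X-D/def2-SVP//B3LYP-D3(BJ)/def2-SVP moves the barrier, counted from the separated molecules, by 1.0 kcal/mol, which counts as about the same, both in electronic energy in the gas phase.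

The medium comes at the end. For the polar medium, going from the gas phase to the SMD (solvation model based on density) continuum model of acetonitrile at B3LYP-D3(BJ)/def2-SVP, in electronic energy, moves the barrier, counted from the separated molecules, by 0.1 kcal/mol, which counts as about the same. For the other medium, going from the gas phase to the SMD (solvation model based on density) continuum model of toluene at B3LYP-D3(BJ)/def2-SVP, in electronic energy, moves the barrier, counted from the separated molecules, by 0.1 kcal/mol, which counts as about the same.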